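`CC(C)[C@@H:6]([CH:4]=[CH2:7])[S:2][C:9]#[N:1]`

An isopropyl group and a vinyl group sit on C6 of the reactant `CC(C)[C@@H:6]([CH:4]=[CH2:7])[S:2][C:9]#[N:1]`, and the thiocyanate group is attached to that same carbon through S2. One hydrogen completes C6, a stereocentre as drawn. The product is `CC(C)/[CH:6]=[CH:4]\[CH2:7][N:1]=[C:9]=[S:2]`.

As drawn, from left to right, this step is a [3,3]-sigmatropic rearrangement of an allylic cyanate or thiocyanate to an isocyanate or isothiocyanate.

Which bonds are new on the product side, and which are gone? N1-C7 forms and S2-C6 breaks. The cyano nitrogen N1 is bonded to the terminal carbon C7 in the product, and C6 bears no sulfur there.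

What becomes of the drawn multiple bonds? C6-C4 rises to a double bond and C4-C7 drops to a single bond. C9-S2 rises to a double bond, and N1-C9, triple in the reactant, is double in the product.

What stands at the reacting atoms in the product? C7 is a methylene group bearing the isothiocyanate nitrogen. C6 carries the isopropyl group and one hydrogen and is no stereocentre, and the isopropyl group and C7 are drawn on the same side of the new double bond.

All energies are electronic energies in the gas phase; both levels are run on one set of geometries, from B3LYP-D3(BJ)/def2-SVP; by reaction energy is meant the difference between the reactant and the product, each at its lowest located minimum.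

This step's reaction energy is -11.7 kcal/mol at B3LYP-D3(BJ)/def2-SVP and -3.4 kcal/mol at ωB97M-V/def2-TZVP: the reaction energy shifts by +8.3 kcal/mol.

Among the 378 steps counted for this class, the shift has its median at +5.6 kcal/mol; +2.3 kcal/mol to +8.8 kcal/mol holds eight of ten; this step, one of those counted, lies inside that span.

On a further step of the class, add 5.6 kcal/mol to the value at B3LYP-D3(BJ)/def2-SVP, and the result estimates that step's reaction energy at ωB97M-V/def2-TZVP, with a margin of 3.3 kcal/mol, that span's farthest reach from its median; such a margin covers the move from one level to the other and says nothing of the error left at the second.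

Worked on this step, -11.7 kcal/mol plus 5.6 kcal/mol makes -6.1 kcal/mol, where ωB97M-V/def2-TZVP gives -3.4 kcal/mol, 2.7 kcal/mol away, inside the margin.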